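Take the groups at the reacting atoms straight from the drawing: `CC(=O)[C:7]#[N+:8][N-:4]C.C[C:1]#[C:2]Br>>CC(=O)[c:7]1[n:8][n:4](C)[c:2](Br)[c:1]1C`. The step drawn here, read from left to right, is a 1,3-dipolar cycloaddition of a nitrile imine to an alkyne.

Start with the nitrile imine, `CC(=O)[C:7]#[N+:8][N-:4]C`. What sits on its carbon end? C7 bears an acetyl group, and a triple bond joins it to N8, which carries the formal positive charge. N8 is bonded to N4, which carries the formal negative charge and bears a methyl group. The chain of reacting atoms therefore runs C7, N8, N4, with the carbonyl group of the acetyl next to one end and a methyl group on the other.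

Now the alkyne, `C[C:1]#[C:2]Br`. Its two reacting atoms are C1 and C2, joined by a triple bond. C1 bears a methyl group and C2 bears a bromine atom, and neither of them carries a hydrogen.

Which atom joins which? Read the labels. Two bonds form: C7-C1 joins the carbon end of the nitrile imine to the alkyne carbon with the methyl group, and N4-C2 joins the nitrogen end to the alkyne carbon with the bromine. No bond breaks outright, and the two nitrogens stay bonded to each other. And the triple bonds? C7-N8 and C1-C2 are each drawn triple on the left, and on the right each is a bond of a ring.

What is new in the product, `CC(=O)[c:7]1[n:8][n:4](C)[c:2](Br)[c:1]1C`? A five-membered ring of C7, N8, N4, C2 and C1, with the formal charges on N8 and N4 gone. On that ring, C7 bears the acetyl group, N4 and C1 each a methyl group, and C2 the bromine.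

Gas phase, electronic energies, barriers from the separated molecules; the geometries come from B3LYP-D3(BJ)/def2-SVP. This step's barrier is 5.5 kcal/mol at B3LYP-D3(BJ)/def2-SVP and 8.5 kcal/mol at B3LYP-D3(BJ)/def2-TZVP: it moves by +3.0 kcal/mol. Among the 103 steps of its class computed alike the median move is +2.5 kcal/mol; between +2.0 kcal/mol and +3.6 kcal/mol lie eight of ten: this step lies inside that span. For a next step of this class computed alike: add the class's median to the barrier at B3LYP-D3(BJ)/def2-SVP and allow for 1.1 kcal/mol: in eight of ten or more of these steps the sum lay that near the barrier at B3LYP-D3(BJ)/def2-TZVP. For this step the sum is 8.0 kcal/mol and the barrier at B3LYP-D3(BJ)/def2-TZVP 8.5 kcal/mol: 0.5 kcal/mol apart, within the allowance; without the median added the miss is 3.0 kcal/mol; this step is one of the 103 steps counted.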